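In `C1COC([C@H:7]([O:2][CH:1]=[CH2:3])[CH:9]=[CH2:8])O1` the carbon C7 carries three things: the ether oxygen O2, a vinyl group made of C9 and C8, and a five-membered ring holding two oxygen atoms. O2 is bound on its other side to C1, which is doubly bonded to the methylene end C3. The chain C3, C1, O2, C7, C9, C8 thus has a methylene group at either end.

Which bonds must change to reach `C1COC(/[CH:7]=[CH:9]\[CH2:8][CH2:3][CH:1]=[O:2])O1`? C3-C8 forms and O2-C7 breaks. C1-O2 rises to a double bond, and so does C7-C9. C3-C1 drops to a single bond, and C9-C8 drops to a single bond as well. At the saddle point the reacting atoms form a ring of six atoms in a boat shape.

How high should the climb be? The forecaster reasoned that nothing on the vinyl ether carbons would polarise the array and ease the shift. It thought that the boat would push the group on C7 toward the ring and would bring eclipsing across the two changing bonds. The barrier was therefore expected to lie above that of a chair path.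

What should the step release? The forecaster argued that the new carbonyl group should pay for the change, and that the cis alkene would take a small part of the gain back.

An energy needs a convention: unless something else is named, an energy here is an electronic energy at ωB97M-V/def2-TZVP on geometries from B3LYP-D3(BJ)/def2-SVP in the gas phase, and a barrier is counted from the reactant at its lowest located minimum. For this saddle point the calculation finds a barrier in electronic energy above the reactant at its lowest located minimum at ωB97M-V/def2-TZVP//B3LYP-D3(BJ)/def2-SVP in the gas phase that comes to 36.6 kcal/mol. On the height, the blind forecast of 33.0 kcal/mol for the barrier in electronic energy above the reactant at its lowest located minimum at ωB97M-V/def2-TZVP//B3LYP-D3(BJ)/def2-SVP in the gas phase came out 3.6 kcal/mol too low. The blind forecast of -17.0 kcal/mol for the reaction energy in electronic energy between the separate, relaxed molecules of the two sides at ωB97M-V/def2-TZVP//B3LYP-D3(BJ)/def2-SVP in the gas phase came out 0.1 kcal/mol too high, which counts as a hit.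

From where is the barrier counted? Taking another starting point, one obtains a barrier in electronic energy above the minimum at the reactant end of the path at ωB97M-V/def2-TZVP//B3LYP-D3(BJ)/def2-SVP in the gas phase that comes to 33.1 kcal/mol.

What do other levels give on the same geometries? Set side by side, keeping the structures of the saddle point and of the minima on both sides as B3LYP-D3(BJ)/def2-SVP gave them, the barrier in electronic energy above the reactant at its lowest located minimum in the gas phase is 28.5 kcal/mol at B3LYP-D3(BJ)/def2-SVP, 37.6 kcal/mol at M06-2X/def2-TZVP, 32.2 kcal/mol at PBE0-D3(BJ)/def2-SVP, 36.7 kcal/mol at ωB97X-D/def2-TZVP and 36.6 kcal/mol at ωB97M-V/def2-TZVP. Against the geometry's own level, going from B3LYP-D3(BJ)/def2-SVP to M06-2X/def2-TZVP//B3LYP-D3(BJ)/def2-SVP, in electronic energy in the gas phase, raises the barrier, counted from the reactant at its lowest located minimum, by 9.1 kcal/mol. Likewise, going from B3LYP-D3(BJ)/def2-SVP to PBE0-D3(BJ)/def2-SVP//B3LYP-D3(BJ)/def2-SVP, in electronic energy in the gas phase, raises the barrier, counted from the reactant at its lowest located minimum, by 3.8 kcal/mol.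

What does a surrounding medium do? For the acetonitrile continuum, going from the gas phase to a conductor-like polarizable continuum model of acetonitrile at B3LYP-D3(BJ)/def2-SVP, in electronic energy, raises the barrier, counted from the reactant at its lowest located minimum, by 1.1 kcal/mol. For toluene, going from the gas phase to the SMD (solvation model based on density) continuum model of toluene at B3LYP-D3(BJ)/def2-SVP, in electronic energy, moves the barrier, counted from the reactant at its lowest located minimum, by 0.1 kcal/mol, which counts as about the same.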